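In `C[C:9]1(C)[CH:1]=[CH:2][CH:3]=[CH:5][S:6]1>>C[C:9](C)=[CH:1]/[CH:2]=[CH:3]\[CH:5]=[S:6]` the bond that has to be broken is S6-C9, and no new bond joins atoms that stand apart in the reactant. As drawn, from left to right, this step is a six-electron ring opening of a 2H-thiopyran, in which the bond from sulfur to the saturated ring carbon breaks, to an open-chain thiocarbonyl compound with a cis middle double bond. The reactant is a six-membered ring of one sulfur atom and five carbon atoms. C9, the saturated ring carbon, carries two methyl groups and no hydrogen, and its ring neighbours are S6 and C1. C1, C2, C3 and C5 each carry one hydrogen, and the two double bonds of the reactant are drawn at C1-C2 and C3-C5. The product is a chain with S6 at one terminus and C9, bearing both methyl groups, at the other. S6-C5 rises to a double bond. C9-C1 rises to a double bond. C2-C3 rises to a double bond. C1-C2 drops to a single bond, and C3-C5 drops to a single bond. All energies are electronic energies in the gas phase; a reaction energy is the difference between the reactant and the product, each at its lowest located minimum; one set of geometries, optimised at B3LYP-D3(BJ)/def2-SVP, serves both levels. This step's reaction energy reads 15.3 kcal/mol at M06-2X/def2-TZVP and 17.2 kcal/mol at ωB97M-V/def2-TZVP: a shift of +1.9 kcal/mol. For this class (290 counted steps), the median shift is +1.4 kcal/mol and eight of ten fall between +0.8 kcal/mol and +1.7 kcal/mol; this step, one of those counted, lies over that span. With a further step of this class in hand, its reaction energy at M06-2X/def2-TZVP plus 1.4 kcal/mol stands for the one at ωB97M-V/def2-TZVP; 0.6 kcal/mol is the margin (how far that span reaches from its median); the margin is on the shift between the two levels alone, not on how accurate either level is. This step by the rule: 15.3 kcal/mol plus 1.4 kcal/mol comes to 16.7 kcal/mol, against 17.2 kcal/mol at ωB97M-V/def2-TZVP; the two values lie 0.5 kcal/mol apart, inside the margin; since the margin is the span's longer side, a step beyond the end nearer the median can still lie inside it.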